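What sits on the reacting atoms before any bond changes? Take one member as drawn: `F[C:3]([CH:8]=[CH2:2])=[CH2:7].C/[N:9]=[CH:5]/C1OCCO1>>C[N:9]1[CH2:2][CH:8]=[C:3](F)[CH2:7][C@@H:5]1C1OCCO1`. The diene `[CH2:2]=[CH:8][C:3](=[CH2:7])F` has fluorine on C3, one of its two inner carbons, and the other inner carbon, C8, bears only hydrogen. Its two ends, C2 and C7, are plain methylene carbons with nothing on them but hydrogen. The partner `C/[N:9]=[CH:5]/C1OCCO1` holds a carbon-nitrogen double bond between C5 and N9. N9 carries a methyl group, and C5 carries one hydrogen and the group that this series varies.

Which bonds have to change? In all four members the same two bonds form, C7-C5 and C2-N9, and the reacting atoms form a ring of six atoms at the transition state. In the drawn product C3-C8 rises to a double bond, while C7-C3, C8-C2 and C5-N9 each drop to a single bond.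

What, then, differs? Only the group on C5, and it stands directly on an atom that gains a new bond. The 1,3-dioxolan-2-yl group in `C/[N:9]=[CH:5]/C1OCCO1` joins C5 through a ring carbon that bears two oxygens. The cyclopropyl group in `C/[N:9]=[CH:5]/C1CC1` joins it through a carbon of a three-membered ring, and the ethyl group in `CC/[CH:5]=[N:9]/C` through the methylene of an open chain. The 4-pyridyl group in `C/[N:9]=[CH:5]/c1ccncc1` joins it through a ring carbon drawn with a double bond, opposite the ring nitrogen. Drawn this way, the first three reach C5 through a carbon with single bonds alone, and the 4-pyridyl group stands apart.

What would one predict from these drawings alone? The forecaster reasoned that the group on C5 would govern the barrier through the empty orbital of the carbon-nitrogen double bond. It expected that the 4-pyridyl group would pull that orbital down hardest and give the lowest barrier. The forecaster thought that the two oxygens of the 1,3-dioxolan-2-yl group would lower the orbital next by inductive pull. It judged that ethyl would raise the orbital slightly as a simple donor. The forecaster argued that cyclopropyl would raise it further through its bent ring bonds and would have the highest barrier.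

What has to be known now is the height of each climb. The setting, unless another is named: electronic energy, ωB97M-V/def2-TZVP//B3LYP-D3(BJ)/def2-SVP, the gas phase, with a barrier measured from the separated molecules. Each member's transition state is the endo one; the exo paths are not compared here. The blind forecast that the barriers would rise in the order the 4-pyridyl member, the 1,3-dioxolan-2-yl member, the ethyl member and the cyclopropyl member holds as far as the calculation tells them apart: in rising order of the barrier in electronic energy above the separated molecules at ωB97M-V/def2-TZVP//B3LYP-D3(BJ)/def2-SVP in the gas phase: the 4-pyridyl member, 23.6 kcal/mol; the 1,3-dioxolan-2-yl member, 25.0 kcal/mol, and the ethyl member, 25.9 kcal/mol, and the cyclopropyl member, 26.0 kcal/mol, about the same. The four groups lie within a range of 2.4 kcal/mol between the lowest and the highest value of the barrier in electronic energy above the separated molecules at ωB97M-V/def2-TZVP//B3LYP-D3(BJ)/def2-SVP in the gas phase in the series.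

A barrier alone leaves the other side of the path open. What is the energy change from the separate molecules to the ring? The computed values begin with a reaction energy of -35.8 kcal/mol in electronic energy between the separate, relaxed molecules of the two sides at ωB97M-V/def2-TZVP//B3LYP-D3(BJ)/def2-SVP in the gas phase for the 1,3-dioxolan-2-yl member. Then comes a reaction energy of -33.0 kcal/mol in electronic energy between the separate, relaxed molecules of the two sides at ωB97M-V/def2-TZVP//B3LYP-D3(BJ)/def2-SVP in the gas phase for the cyclopropyl member. A third case has a reaction energy of -32.6 kcal/mol in electronic energy between the separate, relaxed molecules of the two sides at ωB97M-V/def2-TZVP//B3LYP-D3(BJ)/def2-SVP in the gas phase for the ethyl member. The remaining one stands at a reaction energy of -31.6 kcal/mol in electronic energy between the separate, relaxed molecules of the two sides at ωB97M-V/def2-TZVP//B3LYP-D3(BJ)/def2-SVP in the gas phase for the 4-pyridyl member.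

Now the transition state itself, where distances and bond changes must be kept apart. Charges are IAO charges and bond orders are Wiberg bond orders in the IAO basis, at B3LYP-D3(BJ)/def2-SVP. How wide is the gap across the forming carbon-carbon bond? In rising order of the length of C7-C5 at the transition state: the 1,3-dioxolan-2-yl member, 2.15 Å; the ethyl member, 2.24 Å; the cyclopropyl member, 2.31 Å; the 4-pyridyl member, 2.46 Å. And across the forming bond to nitrogen? In rising order of the length of C2-N9 at the transition state: the 4-pyridyl member, 1.88 Å; the cyclopropyl member, 1.94 Å; the ethyl member, 2.03 Å; the 1,3-dioxolan-2-yl member, 2.14 Å.

How evenly do the two bonds change? In rising order of the synchronicity at the transition state: the 4-pyridyl member, 0.65; the cyclopropyl member, 0.81; the ethyl member, 0.91, and the 1,3-dioxolan-2-yl member, 0.95, about the same. Can one bond be named as the leader anywhere? At the transition state of the 4-pyridyl member, C2-N9 is further along than C7-C5.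

How far has each path come by its saddle point? On average the two forming bonds stand at 39% of their change in bond order at the transition state of the 1,3-dioxolan-2-yl member, and the transition state of the 1,3-dioxolan-2-yl member is early. The transition state of the 4-pyridyl member is early; on average the two forming bonds stand at 40% of their change in bond order at the transition state of the 4-pyridyl member. On average the two forming bonds stand at 41% of their change in bond order at the transition state of the cyclopropyl member, while the transition state of the cyclopropyl member is central. The transition state of the ethyl member is central, and on average the two forming bonds stand at 40% of their change in bond order at the transition state of the ethyl member.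

One question remains: what charge do the atoms of the former double bond carry at that point? In rising order of the charge on C5 at the transition state: the 1,3-dioxolan-2-yl member, -0.01 e, and the 4-pyridyl member, 0.01 e, about the same; the cyclopropyl member, 0.04 e, and the ethyl member, 0.04 e, about the same. On the nitrogen side the calculation has N9 with a charge of -0.30 e at the transition state of the 1,3-dioxolan-2-yl member and N9 with a charge of -0.24 e at the transition state of the cyclopropyl member. Beside them stand N9 with a charge of -0.26 e at the transition state of the ethyl member and N9 with a charge of -0.22 e at the transition state of the 4-pyridyl member.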